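I start with the structures. The reactant is `[H]/N=[C:9]1\[CH-:5][CH2:7][N+:1]1(N)N`. I see a ring made of N1, C9, C5 and C7. N1 carries a positive formal charge and two amino groups outside the ring. C9 bears an exocyclic imine nitrogen with one hydrogen. C5 is a carbanion centre with one hydrogen, placed between C9 and the methylene C7. C7 is joined to N1.

Now the product, `[H]/N=[C:9](\[CH:5]=[CH2:7])[N:1](N)N`. The ring is gone. N1 is neutral and still holds both amino groups and C9. C7 is now a terminal methylene end.

Which bonds must change? N1-C7 breaks. C5-C7 rises to a double bond. The formal charges on N1 and C5 both vanish as drawn. The imine on C9 stays as it was. At the saddle point the reacting atoms form a ring of four atoms.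

How high is the climb out of the reactant minimum? I fix the convention before any energy: barriers are counted from the minimum at the reactant end of the path; unless something else is named they are given in electronic energy, in the gas phase, at B3LYP-D3(BJ)/def2-SVP.

For the geometry's own level the calculation gives a barrier of 13.7 kcal/mol in electronic energy above the minimum at the reactant end of the path at B3LYP-D3(BJ)/def2-SVP in the gas phase. Where does the path end? The calculation gives a reaction energy of -40.6 kcal/mol in electronic energy between the minima at the two ends of the path at B3LYP-D3(BJ)/def2-SVP in the gas phase.

What does the dispersion term do here? I take the same functional without it, and the calculation gives a barrier of 13.4 kcal/mol in electronic energy above the minimum at the reactant end of the path at B3LYP/def2-SVP//B3LYP-D3(BJ)/def2-SVP in the gas phase. By the calculation, at B3LYP-D3(BJ)/def2-SVP, in electronic energy, the D3(BJ) dispersion term moves the barrier, counted from the minimum at the reactant end of the path, by 0.3 kcal/mol, which counts as about the same. Its product end shows a reaction energy of -41.3 kcal/mol in electronic energy between the minima at the two ends of the path at B3LYP/def2-SVP//B3LYP-D3(BJ)/def2-SVP in the gas phase.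

Next functional, next basis set. How does the number move? The calculation gives a barrier of 19.1 kcal/mol in electronic energy above the minimum at the reactant end of the path at M06-2X/def2-TZVP//B3LYP-D3(BJ)/def2-SVP in the gas phase. By the calculation, going from B3LYP-D3(BJ)/def2-SVP to M06-2X/def2-TZVP//B3LYP-D3(BJ)/def2-SVP, in electronic energy in the gas phase, raises the barrier, counted from the minimum at the reactant end of the path, by 5.4 kcal/mol. For the whole step it gives a reaction energy of -37.4 kcal/mol in electronic energy between the minima at the two ends of the path at M06-2X/def2-TZVP//B3LYP-D3(BJ)/def2-SVP in the gas phase.

One functional remains. The calculation gives a barrier of 18.2 kcal/mol in electronic energy above the minimum at the reactant end of the path at ωB97M-V/def2-TZVP//B3LYP-D3(BJ)/def2-SVP in the gas phase. For the whole step it gives a reaction energy of -37.7 kcal/mol in electronic energy between the minima at the two ends of the path at ωB97M-V/def2-TZVP//B3LYP-D3(BJ)/def2-SVP in the gas phase. As for the shift, going from B3LYP-D3(BJ)/def2-SVP to ωB97M-V/def2-TZVP//B3LYP-D3(BJ)/def2-SVP, in electronic energy in the gas phase, raises the barrier, counted from the minimum at the reactant end of the path, by 4.5 kcal/mol.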